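Start at the reactant end of the path, before any bond has started to change. The step as drawn is `C[C@@H:9]1[C:6](c2ccoc2)=[CH:2][CH2:5][S:3]1(=O)=O>>C/[CH:9]=[C:6](\c1ccoc1)[CH:2]=[CH2:5].O=[S:3]=O`. As drawn, from left to right, this step is a cheletropic loss of sulfur dioxide from a 3-sulfolene to a diene.

The reactant, `C[C@@H:9]1[C:6](c2ccoc2)=[CH:2][CH2:5][S:3]1(=O)=O`, is one neutral molecule with a five-membered ring, and that ring runs from S3 to C9, C6, C2 and C5 and back to S3. S3 is the sulfur of a sulfone: it carries two doubly bonded oxygens and is bonded to two carbons, C9 and C5. Those two carbons are the ones to watch, and as drawn they differ. C5 is a plain methylene carbon with two hydrogens and no substituent. C9 carries one hydrogen and a methyl group, and it is the one stereocentre in the molecule. The carbon-carbon double bond of the ring joins C6 and C2. C6 is bonded to C9 and bears a furan ring, attached through its beta carbon. C2 is bonded to C5 and bears one hydrogen. The furan ring therefore stands directly on the alkene, on the carbon next to the methyl-bearing C9.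

Now compare the two sides of the reaction. C9-S3 breaks. C5-S3 breaks. Those are the two bonds that break, and no two atoms that were apart in the reactant end up joined. The sulfur leaves with both its oxygens as sulfur dioxide, `O=S=O`. The four carbons C9, C6, C2 and C5 stay in one chain, and the bonds along that chain change their order. C9-C6 rises to a double bond. C2-C5 rises to a double bond. C6-C2 drops to a single bond. The result is the diene `[CH2:5]=[CH:2]/[C:6](=[CH:9]/C)c1ccoc1`. The methyl group and the furan ring come through with their own bonds untouched. In the diene, as drawn, the methyl group on C9 and the furan ring on C6 stand on the same side of the C9-C6 double bond, C5 is a terminal methylene carbon, and the stereocentre at C9 is gone. One molecule goes in and two come out.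

Counted from the minimum at the reactant end of the path, the energies are electronic, at B3LYP-D3(BJ)/def2-SVP in the gas phase; how far a bond has come is measured by the share made of its change in Wiberg bond order from end to end of the path. The barrier comes to 21.3 kcal/mol, the reaction energy to +3.3 kcal/mol. At the saddle point C9-S3 measures 2.16 Å (bond order 0.43) and C5-S3 measures 2.42 Å (bond order 0.29). 53%: so far, on the mean, the two breaking bonds have come at the saddle point; over 408 steps of the class, computed alike, the median is 54%, and the middle eight tenths run from 50% to 58%: this step lies inside that span. Halved at the median of their reaction energies, +1.1 kcal/mol, these steps show a median of 54% at the saddle points of the half with the lower reaction energies and of 55% in the other half: within a point of each other: in this class the two halves do not part; this step is of the half with the higher reaction energies. Its class beside two others computed alike, in the order of their median reaction energies; each gives that median and the median of how far the bonds have come at the saddle points: 46 steps of the kind a 1,3-dipolar cycloaddition of a nitrile ylide to an alkyne: -91.5 kcal/mol, 16%; 614 steps of the kind a hetero-Diels-Alder reaction of a diene with a heterodienophile: -15.4 kcal/mol, 43%; this step's own class, 408 steps: +1.1 kcal/mol, 54%. Eight of ten or more of the steps of this step's class keep within 4 points of its median; allow for as much on a next step of the class. On the same geometries the more reliable ωB97M-V/def2-TZVP gives this step a barrier of 34.4 kcal/mol and a reaction energy of +14.9 kcal/mol. At ωB97M-V/def2-TZVP the median reaction energy for this step's class would be about +14 kcal/mol in place of +1.1 kcal/mol.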